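Read the drawing for what sits at the reacting atoms: `C[CH:9]([C:5](=O)ON[CH:1]=[O:3])[NH2:4]>>[H]/[N:4]=[CH:9]\C.O=[C:5]1ON[CH:1]1[OH:3]`. In this step, as in every member of its class, a carbon-carbon bond forms, a hydrogen-oxygen bond forms, a carbon-carbon bond breaks, a hydrogen-nitrogen bond breaks, a carbon-nitrogen single bond becomes a double bond and a carbon-oxygen double bond becomes a single bond; the members are steps that start from one molecule, all from a public data set and recomputed here. In the steps of one class the same bonds change and the same ones share an atom; the members have at most 10 non-hydrogen atoms.

In the reactant, C9 carries a methyl group, one hydrogen and the amino nitrogen N4, and it is bonded to the carbonyl carbon C5. N4 carries two hydrogens, one of which is H4. Besides its carbonyl oxygen, C5 bears a second oxygen, which makes this carbon part of an ester. That ester oxygen is bonded to a nitrogen with one hydrogen, and this nitrogen carries the formyl group, made up of C1, O3 and a hydrogen. The reactant is one open-chain molecule with an amino group at one end and a formamide at the other. C9-C5 breaks and C5-C1 forms, joining the ester carbon to the formyl carbon. N4-H4 breaks and O3-H4 forms, passing H4 from nitrogen to oxygen. C9-N4 rises to a double bond and C1-O3 drops to a single bond. At the saddle point the reacting atoms form a ring of six atoms. Two molecules come out: the imine `[H]/N=C\C`, and `O=[C:5]1ON[CH:1]1[OH:3]`, whose new ring of four atoms runs through C5, the ester oxygen, the nitrogen and C1, with a hydroxyl group on C1.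

Gas phase, electronic energies, barriers from the minimum at the reactant end of the path; the geometries come from B3LYP-D3(BJ)/def2-SVP. The barrier of this step: 60.0 kcal/mol at B3LYP-D3(BJ)/def2-SVP; 64.1 kcal/mol at ωB97M-V/def2-TZVP; the move, +4.1 kcal/mol. Eight of ten of the 60 steps of its class computed alike show a move between +2.3 kcal/mol and +8.0 kcal/mol, with a median of +4.8 kcal/mol: this step lies inside that span. Take the barrier at B3LYP-D3(BJ)/def2-SVP of a next step computed alike and add the median of its class; the barrier at ωB97M-V/def2-TZVP should lie within 3.2 kcal/mol of that: the sum lay that near in eight of ten or more of the steps counted. Taken as it is, this step's barrier at B3LYP-D3(BJ)/def2-SVP misses the one at ωB97M-V/def2-TZVP by 4.1 kcal/mol; adding the median gives 64.8 kcal/mol and leaves 0.7 kcal/mol: within the allowance. This step is itself among the 60 steps counted.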